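Two bonds have to be made and two have to break in `C[CH2:6][OH:1].C[C:7](CC(F)F)=[O:4]>>C[CH:6]=[O:1].C[C@H:7](CC(F)F)[OH:4]`: H6-C7 and H1-O4 form, H6-C6 and O1-H1 break. The step drawn here, read from left to right, is an uncatalysed transfer of two hydrogens from an alcohol to a carbonyl group.

Start with the drawing. On the alcohol side, C6 carries a methyl group, the oxygen O1 and the hydrogen H6, and O1 carries H1. On the ketone side, C7 carries a methyl group, a chain of two carbons whose end carbon bears two fluorines, and the oxygen O4, doubly bonded. H6 goes from carbon to carbon, from C6 to C7. H1 goes from oxygen to oxygen, from O1 to O4. Both hydrogens leave one molecule and both land on the other, so the alcohol `C[CH2:6][OH:1]` ends as `C[CH:6]=[O:1]` and the ketone `C[C:7](=[O:4])CC(F)F` ends as `C[C@@H:7]([OH:4])CC(F)F`. In the drawing, C6-O1 rises to a double bond and C7-O4 drops to a single bond. In the drawn product C7 carries four different groups.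

What I want to know is plain: how high the way over is, and where on the way the top lies. For the numbers, here the level is B3LYP-D3(BJ)/def2-SVP in the gas phase, energies are told in electronic energy and a barrier is measured from the complex of the two partners, save where something else is named. For the bonds, bond orders are Wiberg bond orders in the IAO basis and charges are IAO charges.

Take H6 and H1 and the atoms that have to receive them, C7 and O4: the point at 5% of the stretch of the path in which the bonds change has an electronic energy at B3LYP-D3(BJ)/def2-SVP in the gas phase of 15.7 kcal/mol above the complex of the two partners, with 1.84 Å for H6-C7 (bond order 0.06), 1.59 Å for H1-O4 (0.12), 1.11 Å for H6-C6 (0.88), 0.98 Å for O1-H1 (0.75).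

Where does the transition state lie? The transition state comes at 46% of the stretch of the path in which the bonds change.

How high is it? The calculation gives a barrier that comes to 33.3 kcal/mol in electronic energy above the complex of the two partners at B3LYP-D3(BJ)/def2-SVP in the gas phase. Beside that stands a barrier that comes to 37.7 kcal/mol in electronic energy above the complex of the two partners at ωB97M-V/def2-TZVP//B3LYP-D3(BJ)/def2-SVP in the gas phase.

How far have the bond changes come there? Judged by how far the bond changes have come at the transition state, 50% on average (under 40% early, over 60% late), the transition state is central; the per cent of the stretch says where it lies on the way, which is another measure. H6-C7, H1-O4, H6-C6 and O1-H1 are about equally far along at the transition state. In the calculation, the path runs in one stage.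

Now take H6-C6 and O1-H1, the two bonds that have to break: the point at 97% of the stretch of the path in which the bonds change has an electronic energy at B3LYP-D3(BJ)/def2-SVP in the gas phase of 16.3 kcal/mol above the complex of the two partners, with 1.11 Å for H6-C7 (bond order 0.86), 0.98 Å for H1-O4 (0.77), 1.80 Å for H6-C6 (0.07), 1.68 Å for O1-H1 (0.10).

The path goes on beyond the point at 97% of that stretch: the energy there is still 13.6 kcal/mol above the minimum at the product end of the path. The step has a reaction energy that comes to 2.7 kcal/mol in electronic energy between the minima at the two ends of the path at B3LYP-D3(BJ)/def2-SVP in the gas phase.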